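Read off the drawing, `Br[C:5](/[CH:9]=[CH:8]\[CH:3]=[CH2:4])=[CH2:2]` is an open chain of six carbons with three double bonds. A bromine sits on C5, next to the methylene end C2. The other methylene end is C4, and the middle double bond joins C8 and C9. In the product `Br[C:5]1=[CH:9][CH:8]=[CH:3][CH2:4][CH2:2]1` the two ends are joined, so a six-membered ring has closed. C4-C2 forms. C4-C3 drops to a single bond, as do C8-C9 and C5-C2. C3-C8 rises to a double bond, and so does C9-C5. The bromine stays on C5 and ends up on a ring double bond.

From the structures alone, the forecaster reasoned that the middle double bond already turns the two methylene ends toward each other. It reasoned that the chain would give up some conjugation as it bends, and that the early start of the new bond should make up for this. The bromine was expected to take no direct part and to shift the barrier only slightly. For the reaction energy, the forecaster argued that trading a pi bond for a sigma bond should pay well. It thought that the ring and the shortened conjugation would cost something in return.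

Now for how high the climb is, with the convention said once: unless something else is named, an energy here is an electronic energy at ωB97M-V/def2-TZVP on geometries from B3LYP-D3(BJ)/def2-SVP in the gas phase, and a barrier is counted from the reactant at its lowest located minimum. For this ring closure the calculation gives a 27.8 kcal/mol barrier in electronic energy above the reactant at its lowest located minimum at ωB97M-V/def2-TZVP//B3LYP-D3(BJ)/def2-SVP in the gas phase. On the height of the climb, the blind forecast of 28.0 kcal/mol for the barrier in electronic energy above the reactant at its lowest located minimum at ωB97M-V/def2-TZVP//B3LYP-D3(BJ)/def2-SVP in the gas phase lies 0.2 kcal/mol over the calculated value and counts as a hit. The ring lies at a reaction energy of -22.6 kcal/mol in electronic energy between the separate, relaxed molecules of the two sides at ωB97M-V/def2-TZVP//B3LYP-D3(BJ)/def2-SVP in the gas phase. The blind forecast of -18.0 kcal/mol for the reaction energy in electronic energy between the separate, relaxed molecules of the two sides at ωB97M-V/def2-TZVP//B3LYP-D3(BJ)/def2-SVP in the gas phase lies 4.6 kcal/mol over the calculated value.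

The same saddle point can be priced with other methods. Keeping the structures of the saddle point and of the minima on both sides as B3LYP-D3(BJ)/def2-SVP gave them, the barrier in electronic energy above the reactant at its lowest located minimum in the gas phase is 24.2 kcal/mol at B3LYP-D3(BJ)/def2-SVP, 25.2 kcal/mol at B3LYP-D3(BJ)/def2-TZVP, 23.1 kcal/mol at PBE0-D3(BJ)/def2-SVP, 23.8 kcal/mol at PBE0-D3(BJ)/def2-TZVP and 27.8 kcal/mol at ωB97M-V/def2-TZVP. Taking the method of the geometries as the reference, set against B3LYP-D3(BJ)/def2-SVP, B3LYP-D3(BJ)/def2-TZVP//B3LYP-D3(BJ)/def2-SVP moves the barrier, counted from the reactant at its lowest located minimum, by 0.9 kcal/mol, which counts as about the same, both in electronic energy in the gas phase. With the other functional, set against B3LYP-D3(BJ)/def2-SVP, PBE0-D3(BJ)/def2-SVP//B3LYP-D3(BJ)/def2-SVP lowers the barrier, counted from the reactant at its lowest located minimum, by 1.2 kcal/mol, both in electronic energy in the gas phase. Finally, set against B3LYP-D3(BJ)/def2-SVP, PBE0-D3(BJ)/def2-TZVP//B3LYP-D3(BJ)/def2-SVP moves the barrier, counted from the reactant at its lowest located minimum, by 0.5 kcal/mol, which counts as about the same, both in electronic energy in the gas phase.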